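`C[C@@:5]1(Oc2ccccc2)[CH:9]=[CH:4][C:7]1=O`

Notes to self on this one. As drawn, the reactant is a four-membered ring made of C5, C9, C4 and C7. C5 carries a methyl group and a phenoxy group, the latter tied on through its oxygen, so C5 has no hydrogen. Its two ring neighbours are C9 and C7. C7 is the carbonyl carbon: it holds a doubly bonded oxygen and sits between C5 and C4. C9 and C4 each carry one hydrogen and are joined by the ring double bond. C5 is a stereocentre in the drawing of the reactant.

The whole step as drawn: `C[C@@:5]1(Oc2ccccc2)[CH:9]=[CH:4][C:7]1=O>>C/[C:5](Oc1ccccc1)=[CH:9]/[CH:4]=[C:7]=O`.

The step drawn here, read from left to right, is an electrocyclic ring opening of a cyclobutenone to a vinylketene.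

Reading the two sides against each other, one bond breaks: C7-C5, the ring bond between the carbonyl carbon and the carbon with the methyl and phenoxy groups. The ring is gone on the right-hand side, and so is the stereocentre at C5. In the drawing, C9-C5 rises to a double bond, C4-C9 drops to a single bond and C7-C4 rises to a double bond. C7 then has two double bonds, one to C4 and one to its oxygen. The methyl and phenoxy groups stay on C5.

What is open is how the energy runs along this path and where the saddle point sits on it. Conventions for what comes: unless something else is named, barriers are counted from the minimum at the reactant end of the path and given in electronic energy, in the gas phase, at B3LYP-D3(BJ)/def2-SVP. Also, the bond orders are of Wiberg's kind, in the IAO basis.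

The bond to watch is C7-C5. At 4% of the stretch of the path in which the bonds change, the electronic energy at B3LYP-D3(BJ)/def2-SVP in the gas phase is 10.3 kcal/mol above the minimum at the reactant end of the path, with C7-C5 at 1.70 Å (bond order 0.82).

Which point of the stretch marks the midpoint of the change in C7-C5? C7-C5 reaches half of its change at 54% of the stretch of the path in which the bonds change. Along the path the bonds change in one stage.

Where does the transition state lie? The transition state comes at 60% of the stretch of the path in which the bonds change.

How far has the bond change come there? Judged by how far the bond change has come at the transition state, 58% (under 40% early, over 60% late), the transition state is central; the per cent of the stretch says where it lies on the way, which is another measure.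

How high is the climb to that saddle point? The calculation gives a barrier that comes to 32.5 kcal/mol in electronic energy above the minimum at the reactant end of the path at B3LYP-D3(BJ)/def2-SVP in the gas phase. Beside it stands a barrier that comes to 37.1 kcal/mol in electronic energy above the minimum at the reactant end of the path at ωB97M-V/def2-TZVP//B3LYP-D3(BJ)/def2-SVP in the gas phase.

Back to C7 and C5, the two atoms of the breaking bond. At 60% of the stretch of the path in which the bonds change, the electronic energy at B3LYP-D3(BJ)/def2-SVP in the gas phase is 32.5 kcal/mol above the minimum at the reactant end of the path, with C7-C5 at 2.11 Å (bond order 0.40).

The path goes on beyond the point at 60% of that stretch: the energy there is still 44.1 kcal/mol above the minimum at the product end of the path. For the whole step the calculation finds a reaction energy that comes to -11.6 kcal/mol in electronic energy between the minima at the two ends of the path at B3LYP-D3(BJ)/def2-SVP in the gas phase.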